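`C[B-:5](C)([CH2:8][CH:2]=[CH2:3])[NH+:7]=[CH2:9]`

Which bonds must be made and broken among C3, C9, C8 and B5? Read them off the drawing: `C[B-:5](C)([CH2:8][CH:2]=[CH2:3])[NH+:7]=[CH2:9]>>C[B:5](C)[NH:7][CH2:9][CH2:3][CH:2]=[CH2:8]`. As drawn, from left to right, this step is a transfer of the allyl group from boron to the imine carbon within the adduct of an allylborane with an imine, over a ring of six, giving an aminoborane. What is the reactant, `[CH2:3]=[CH:2][CH2:8][B-:5](C)(C)[NH+:7]=[CH2:9]`? B5 carries two methyl groups, the allyl chain through C8, and N7, with a formal negative charge on B5 and a formal positive charge on N7. N7 bears one hydrogen and a double bond to the methylene carbon C9. The allyl chain runs C8, C2, C3, with its double bond between C2 and C3. What changes? C3-C9 forms, C8-B5 breaks, C2-C8 rises to a double bond, C3-C2 drops to a single bond, and N7-C9 drops to a single bond. What is new in the product, `[CH2:8]=[CH:2][CH2:3][CH2:9][NH:7][B:5](C)C`? C9 now bears the butenyl chain's C3, C8 is a methylene end, and B5 and N7 are neutral. Gas phase, electronic energies, barriers from the reactant at its lowest located minimum; the geometries come from B3LYP-D3(BJ)/def2-SVP. From M06-2X/def2-TZVP to ωB97M-V/def2-TZVP this step's barrier goes from 3.4 kcal/mol to 4.3 kcal/mol: by +0.9 kcal/mol. The 192 steps of its class computed alike show +0.9 kcal/mol in the median for that change, eight of ten between +0.5 kcal/mol and +1.2 kcal/mol: this step lies inside that span. What carries over to a next step computed alike is the barrier at M06-2X/def2-TZVP plus the class's median, with an allowance of 0.4 kcal/mol, as an estimate of the barrier at ωB97M-V/def2-TZVP: for eight of ten or more of the counted steps the allowance was enough. By themselves this step's two barriers differ by 0.9 kcal/mol; once the median is added the distance is 0.0 kcal/mol (the sum: 4.3 kcal/mol): within the allowance. This step is itself among the 192 steps counted.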